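Start with the bonds, labels in hand: `C/[C:1](C(=O)C(F)(F)F)=[S+:4]\[O-:6].FC(F)(F)C[C:5]#[CH:9]>>C[C@:1]1(C(=O)C(F)(F)F)[S:4][O:6][CH:9]=[C:5]1CC(F)(F)F`. Two bonds have to be made, C1-C5 and O6-C9. And what has to break? Nothing on the drawing breaks outright: C1-S4 drops to a single bond, and C5-C9 goes from a triple to a double bond. Now read the substituents. C1 carries a methyl group and a trifluoroacetyl group, C5 carries the trifluoroethyl group, and C9 keeps its hydrogen. S4 bears a formal positive charge and O6 a formal negative one; in the product both are neutral. In that product, a ring of five atoms, C1, S4, O6, C9 and C5, holds both new bonds. At the transition state the reacting atoms form a ring of five atoms, and the shape is s-cis: the non-reacting carbonyl group on C1 has its oxygen on the same side of its bond to C1 as the double bond C1-S4.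

The step drawn here, read from left to right, is a 1,3-dipolar cycloaddition of a sulfine (a thiocarbonyl oxide) to an alkyne. This sulfine has two forms, and this step starts from the one with the larger group on carbon across from the oxygen; its barrier and reaction energy count from that form alone.

So what is open? How high does the path climb to that saddle point? And is that height one number, or several? Fix the terms before any number: unless something else is named, an energy here is an electronic energy at ωB97M-V/def2-TZVP on geometries from B3LYP-D3(BJ)/def2-SVP in the gas phase and a barrier is counted from the separated molecules. On that footing the calculation gives a barrier that comes to 25.5 kcal/mol above the separated molecules, in electronic energy at ωB97M-V/def2-TZVP//B3LYP-D3(BJ)/def2-SVP in the gas phase.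

Now keep the geometries and swap the method. Level after level on the same structures (the saddle point and the minima on both sides, from B3LYP-D3(BJ)/def2-SVP), the barrier in electronic energy above the separated molecules in the gas phase reads 14.9 kcal/mol at B3LYP-D3(BJ)/def2-SVP, 14.5 kcal/mol at B3LYP-D3(BJ)/6-31G(d), 23.4 kcal/mol at B3LYP-D3(BJ)/def2-TZVP, 20.0 kcal/mol at ωB97X-D/def2-SVP and 25.5 kcal/mol at ωB97M-V/def2-TZVP. What does each swap do, measured against the geometry's own level? In electronic energy in the gas phase, the change from B3LYP-D3(BJ)/def2-SVP to B3LYP-D3(BJ)/6-31G(d)//B3LYP-D3(BJ)/def2-SVP moves the barrier, counted from the separated molecules, by 0.4 kcal/mol: the two values count as about the same. Next, in electronic energy in the gas phase, the change from B3LYP-D3(BJ)/def2-SVP to B3LYP-D3(BJ)/def2-TZVP//B3LYP-D3(BJ)/def2-SVP raises the barrier, counted from the separated molecules, by 8.5 kcal/mol. And, in electronic energy in the gas phase, the change from B3LYP-D3(BJ)/def2-SVP to ωB97X-D/def2-SVP//B3LYP-D3(BJ)/def2-SVP raises the barrier, counted from the separated molecules, by 5.1 kcal/mol.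

Where does the step lead? The path shows a reaction energy that comes to -53.7 kcal/mol between the minima at the two ends of the path, in electronic energy at B3LYP-D3(BJ)/def2-SVP in the gas phase. The step has a reaction energy that comes to -46.4 kcal/mol between the minima at the two ends of the path, in electronic energy at ωB97M-V/def2-TZVP//B3LYP-D3(BJ)/def2-SVP in the gas phase.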